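`CC(C)C[CH2:9][CH2:4][Se@@:2](C)=[O:5]`

Groups at the reacting atoms, as drawn. Se2 carries a methyl group, the doubly drawn oxygen O5 and the methylene carbon C4, and it is marked as a stereocentre. C4 is joined to a second methylene carbon, C9. C9 bears the named hydrogen H9, one further hydrogen and an isobutyl group. The whole step as drawn: `CC(C)C[CH2:9][CH2:4][Se@@:2](C)=[O:5]>>CC(C)C[CH:9]=[CH2:4].C[Se:2][OH:5]`. The step drawn here, read from left to right, is a selenoxide syn elimination.

One molecule stands on the left, with no partner drawn beside it. Two stand on the right: an alkene and a small selenium compound. Five named atoms take part, namely H9, Se2, C4, O5 and C9. The methyl group on selenium and the isobutyl group appear unchanged on the right.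

Going through the changes one bond at a time, the H9-O5 bond forms. The H9-C9 bond breaks, taking H9 off carbon. The C4-Se2 bond breaks, which separates the carbon chain from selenium. C9-C4 rises to a double bond. Se2-O5 drops to a single bond. That makes one bond formed, two broken and two changes of order.

What is new on the right: C4 is now the methylene end of the alkene, and C9 is its inner carbon, bearing one hydrogen and the isobutyl group. Se2 keeps its methyl group and O5, and O5 now bears the former H9. The selenium-oxygen link is drawn double on the left and single on the right, and the right-hand selenium has no stereo mark.

Both barriers are electronic energies in the gas phase, counted from the reactant at its lowest located minimum, on geometries from B3LYP-D3(BJ)/def2-SVP. At B3LYP-D3(BJ)/def2-SVP this step's barrier is 18.7 kcal/mol, at B3LYP-D3(BJ)/def2-TZVP 21.5 kcal/mol: a move by +2.8 kcal/mol. For that change the class's median is +2.6 kcal/mol over 57 steps computed alike; eight of ten lie between +1.7 kcal/mol and +3.2 kcal/mol; this step lies inside that span. What to allow for on a next step of this class computed alike: 0.9 kcal/mol around the barrier at B3LYP-D3(BJ)/def2-SVP with the class's median added, as in eight of ten or more of these steps. This step's own sum, 21.3 kcal/mol, misses its barrier at B3LYP-D3(BJ)/def2-TZVP by 0.2 kcal/mol: within the allowance; with nothing added the two barriers lie 2.8 kcal/mol apart; this step is one of the 57 steps counted.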